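`Cl[C:2]#[N+:7][N-:5]c1ccccc1.CO[C:9]#[CH:4]`

The one position that varies in this series is the group on C9 of the alkyne partner, and seven groups are tried there: methoxy, bromo, ethyl, methylthio, hydroxymethyl, chloro and methyl. The other partner stays the same throughout. It is `Cl[C:2]#[N+:7][N-:5]c1ccccc1`, a chain of C2, N7 and N5 with chlorine on C2, a positive formal charge on N7, a negative formal charge on N5, and a ring of six carbons on N5. The methoxy member serves as the drawn example: `Cl[C:2]#[N+:7][N-:5]c1ccccc1.CO[C:9]#[CH:4]>>CO[c:9]1[c:2](Cl)[n:7][n:5](-c2ccccc2)[cH:4]1`. Its alkyne, `[CH:4]#[C:9]OC`, has the methoxy group on C9 and a hydrogen on C4, with a triple bond between those two carbons.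

In every member two bonds form, C2-C9 and N5-C4, and the reacting atoms C2, N7, N5, C4 and C9 make up a ring of five atoms at the transition state. The drawn product, `CO[c:9]1[cH:4][n:5](-c2ccccc2)[n:7][c:2]1Cl`, holds that ring, with chlorine on C2, the varied group on C9, and hydrogen on C4.

What differs therefore sits directly on a reacting atom: C9 is one end of the new C2-C9 bond, while C4 keeps its hydrogen in all seven members. Sorted by the atom that joins the group to C9, the members fall into four sets: carbon in ethyl, hydroxymethyl and methyl; oxygen in methoxy; sulfur in methylthio; and a halogen in bromo and chloro. Counted by heavy atoms, the methyl, bromo and chloro groups bring one, and the other four groups bring two. The hydroxymethyl group has its oxygen on the carbon attached to C9. The chloro member ends with chlorine on both C2 and C9, as `Clc1cn(-c2ccccc2)nc1Cl` shows.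

Two questions stay open from the drawings alone. How high is the barrier for each group on C9, and what at the transition state changes from member to member along with it? What follows is electronic energy at ωB97M-V/def2-TZVP on geometries from B3LYP-D3(BJ)/def2-SVP in the gas phase, with each barrier counted from the separated molecules, wherever nothing else is named.

The barriers are the place to begin. Do the members of one drawn set stand together, or does the order cut across the sets? In rising order of the barrier in electronic energy above the separated molecules at ωB97M-V/def2-TZVP//B3LYP-D3(BJ)/def2-SVP in the gas phase: the hydroxymethyl member, 4.3 kcal/mol, and the methylthio member, 4.3 kcal/mol, about the same; the methoxy member, 5.7 kcal/mol, and the ethyl member, 5.9 kcal/mol, and the bromo member, 6.0 kcal/mol, and the chloro member, 6.6 kcal/mol, and the methyl member, 6.6 kcal/mol, about the same. The seven members cover a range of 2.3 kcal/mol between the lowest and the highest value of the barrier in electronic energy above the separated molecules at ωB97M-V/def2-TZVP//B3LYP-D3(BJ)/def2-SVP in the gas phase in the series.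

The discussion now turns to the transition state itself. Bond orders are Wiberg bond orders in the IAO basis, at B3LYP-D3(BJ)/def2-SVP. On where the saddle point stands along the path, the transition state is early in all seven members. How far have the new bonds come? For the group with oxygen on C9, on average the two forming bonds stand at 13% of their change in bond order at the transition state of the methoxy member; for the group with sulfur on C9, on average the two forming bonds stand at 14% of their change in bond order at the transition state of the methylthio member.

Does one of the two new bonds run ahead in these two cases? C2-C9 and N5-C4 are about equally far along at the transition state of the methoxy member, with a synchronicity of 0.84 at the transition state of the methoxy member. In the sulfur case, at the transition state of the methylthio member, C2-C9 and N5-C4 are about equally far along, with a synchronicity of 0.97 at the transition state of the methylthio member.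

The distances can be read by the same four sets. Where carbon joins the group to C9, the optimised structures have C2-C9 at 2.37 Å and N5-C4 at 2.49 Å at the transition state of the methyl member, C2-C9 at 2.38 Å and N5-C4 at 2.48 Å at the transition state of the hydroxymethyl member and C2-C9 at 2.37 Å and N5-C4 at 2.51 Å at the transition state of the ethyl member. Where a halogen stands on C9, the calculation places C2-C9 at 2.37 Å and N5-C4 at 2.53 Å at the transition state of the chloro member and C2-C9 at 2.39 Å and N5-C4 at 2.53 Å at the transition state of the bromo member. The oxygen and sulfur cases have C2-C9 at 2.34 Å and N5-C4 at 2.62 Å at the transition state of the methoxy member and C2-C9 at 2.41 Å and N5-C4 at 2.44 Å at the transition state of the methylthio member.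

Does the N5-C4 distance at the transition state go along with the barrier across these seven members?

Among the seven members, in every pair that differs in both, the lower barrier in electronic energy above the separated molecules at ωB97M-V/def2-TZVP//B3LYP-D3(BJ)/def2-SVP in the gas phase goes with the shorter N5-C4 distance at the transition state; in two further pairs the barrier differs though that distance does not.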